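For the step `C[CH:7]=[O:2].C[N:1](C)[C:5](=O)O>>C[CH:7]([O:2][C:5](=O)O)[N:1](C)C`, which bonds are made and broken, what is its barrier in two kinds of calculation, where does it stand among the steps of its class, and what is to be allowed for on a next step of that class?

N1-C7 forms and C5-O2 forms. N1-C5 breaks, and C7-O2 drops to a single bond. Steps of two public data sets, computed anew, with the same pattern of forming, breaking and order-changing bonds between the same elements make up its class.

Two neutral molecules enter. One is acetaldehyde: its carbonyl carbon C7 bears a methyl group and one hydrogen and is doubly bonded to O2, which bears nothing further. The other is dimethylcarbamic acid: its nitrogen N1 bears two methyl groups and is singly bonded to C5, and C5 bears, besides N1, a doubly bonded oxygen and a hydroxyl group. Neither molecule carries a formal charge as drawn, and neither contains a ring. The doubly bonded oxygen and the hydroxyl group stand on C5 on both sides of the arrow, and the hydroxyl group keeps its hydrogen. The methyl groups on N1 stay there, and the methyl group and the hydrogen on C7 stay there too. No hydrogen changes its atom in this step. N1 and C5 are neighbours in the acid, and C7 and O2 are neighbours in the aldehyde. The two pairs exchange partners: N1 goes over to C7, and C5 goes over to O2. The reacting atoms N1, C5, O2 and C7 form a ring of four atoms at the saddle point. The product is a single molecule. In it C7 is a saturated carbon bearing N1, O2, the methyl group and the hydrogen, and O2 links C7 to C5, which makes the new group a carbonic half ester.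

Barriers from the separated molecules, in electronic energy, in the gas phase, on geometries optimised at B3LYP-D3(BJ)/def2-SVP. From M06-2X/def2-TZVP to ωB97M-V/def2-TZVP this step's barrier goes from 34.4 kcal/mol to 34.3 kcal/mol: by -0.1 kcal/mol. Of its class 121 steps are computed alike: for them that move has a median of -1.0 kcal/mol, and eight of ten lie between -2.4 kcal/mol and -0.1 kcal/mol: this step lies at the upper edge of that span. A next step of this class computed alike: its barrier at M06-2X/def2-TZVP plus the class's median, give or take 1.4 kcal/mol, is what to expect at ωB97M-V/def2-TZVP: it held in eight of ten or more of these steps. On this step itself 34.4 kcal/mol with the median added gives 33.4 kcal/mol, 0.9 kcal/mol from the 34.3 kcal/mol at ωB97M-V/def2-TZVP: within that allowance; with nothing added the two barriers lie 0.1 kcal/mol apart; this step is one of the 121 steps counted.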